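`CC(=O)OC[C:2]1=[CH:9][C@H:6](C)[S:7](=O)(=O)[CH2:4]1>>CC(=O)OC[C:2](/[CH:9]=[CH:6]/C)=[CH2:4].O=[S:7]=O`

`C[C@@H:6]1[CH:9]=[C:2](c2ncco2)[CH2:4][S:7]1(=O)=O>>C/[CH:6]=[CH:9]/[C:2](c1ncco1)=[CH2:4].O=[S:7]=O`

Read from left to right, both reactions drawn here are of one class: each is a cheletropic loss of sulfur dioxide from a 3-sulfolene to a diene.

A single group separates the two structures: the substituent on C2 is an acetoxymethyl group in the acetoxymethyl member and an oxazol-2-yl ring in the oxazol-2-yl member. The first reaches C2 through its methylene carbon, the second through the ring carbon that lies between its nitrogen and oxygen. Each reactant is built on a five-membered ring of four carbons and one sulfur. S7 bears two oxygens, C4 is a methylene, C2 and C9 share the ring's double bond, and C6 carries a methyl group. In both members, C6-S7 and C4-S7 break, and no new bond appears between atoms that were not already joined. C9-C2 drops to a single bond, while C6-C9 and C2-C4 each rise to a double bond. The changed group therefore sits on C2, an atom that has no bond to S7 and stands next to C4, which loses its bond to S7. The products of each member are sulfur dioxide, which holds S7, and an open-chain diene. In that diene, C4 is a terminal methylene on C2, C2 still bears the changed group, and the methyl group stands on C6, at the end of a trans double bond.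

For either member a barrier is the height above the reactant at its lowest located minimum; both kinds of energy are asked on one set of geometries, optimised at B3LYP-D3(BJ)/def2-SVP, with the harmonic frequencies from there; gaps of 1.0 kcal/mol or less are left uncalled; the level and the medium stay the same throughout: B3LYP-D3(BJ)/def2-SVP, in the gas phase; zero-point-corrected means that the zero-point energy of the harmonic vibrations is added to the electronic energy.

The acetoxymethyl member's barrier stands at 16.2 kcal/mol and the oxazol-2-yl member's at 19.3 kcal/mol in electronic energy, a gap of 3.1 kcal/mol with the acetoxymethyl member as the lower.

The barriers in the zero-point-corrected energy are 14.3 kcal/mol for the acetoxymethyl member and 17.2 kcal/mol for the oxazol-2-yl member; the acetoxymethyl member's is the lower by 2.9 kcal/mol.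

The change from electronic energy to the zero-point-corrected energy moves the acetoxymethyl member's barrier by -1.9 kcal/mol and the oxazol-2-yl member's by -2.1 kcal/mol: the gap (the oxazol-2-yl member's barrier less the acetoxymethyl member's) goes from +3.1 kcal/mol to +2.9 kcal/mol and so moves by 0.2 kcal/mol.

Taking the counted pairs of the class together, 397 pairs of 293 reactions, 1.9 kcal/mol is the median size of a barrier's move and 0.2 kcal/mol that of a gap's; eight of ten gaps move by 0.3 kcal/mol or less; 225 of the pairs have a gap that is called in electronic energy: in the zero-point-corrected energy the order is kept in 211 of these, turned round in none and too close to call in 14; the count holds this pair too.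

With a further pair of the class in view, the gap in the zero-point-corrected energy is usually found within 0.3 kcal/mol of the gap in electronic energy; against a gap's 0.2 kcal/mol, a barrier's own median move is 1.9 kcal/mol: twice as much or more; these numbers are on the change of the kind of energy alone, not on how true the harmonic treatment is.

The gap of this pair moves by 0.2 kcal/mol, which lies within the 0.3 kcal/mol of eight in ten; the order of the two holds, with the acetoxymethyl member the lower in electronic energy as in the zero-point-corrected energy.

How often such an estimate holds was counted on some computed cases of the class; for further cases it may hold less often.

Outside that comparison, on the same geometries, the more reliable ωB97M-V/def2-TZVP gives electronic barriers of 30.7 kcal/mol for the acetoxymethyl member and 32.9 kcal/mol for the oxazol-2-yl member.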